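Student: How high is the barrier of this step, and how much does the number depend on the level of theory?

Tutor: Begin with the ring of six atoms at the saddle point, which you can trace in the reaction as drawn: `CC[N:3]=[O:7].C[N:5](C)[CH2:1][CH3:9]>>[CH2:9]=[CH2:1].CC[N:3]([OH:7])[N:5](C)C`. Go round it by the labels: N5, N3, O7, H9, C9, C1, and back to N5. Every bond that changes lies on that ring.

On the left, the amine nitrogen N5 carries two methyl groups and the two-carbon chain of C1 and C9, and H9 is a hydrogen on C9. The other molecule has an ethyl group on N3, and N3 is doubly bonded to O7. Now read across to the right. Two bonds form, N5-N3 and O7-H9. Two bonds break, N5-C1 and C9-H9. C1-C9 rises to a double bond, and N3-O7 drops to a single bond. The chain leaves as ethylene, and the other product has N3 carrying its ethyl group, the O7-H9 unit and the dimethylamino nitrogen N5.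

The saddle point and the minima on both sides were optimised at B3LYP-D3(BJ)/def2-SVP, and every other level here is a single point on those geometries. That leaves three questions open. How high does this saddle point stand above the separated molecules at the level of the optimisation? What do the single points give for it? And how far apart do the two sides of the reaction lie?

Unless something else is named, an energy here is an electronic energy at B3LYP-D3(BJ)/def2-SVP in the gas phase, and a barrier is counted from the separated molecules. The calculation gives a barrier of 49.7 kcal/mol in electronic energy above the separated molecules at B3LYP-D3(BJ)/def2-SVP in the gas phase. One single point brings a barrier of 52.0 kcal/mol in electronic energy above the separated molecules at M06-2X/def2-TZVP//B3LYP-D3(BJ)/def2-SVP in the gas phase. The other brings a barrier of 53.7 kcal/mol in electronic energy above the separated molecules at ωB97M-V/def2-TZVP//B3LYP-D3(BJ)/def2-SVP in the gas phase.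

Now the two sides of the reaction, with the levels in the same order. The starting point is a 12.5 kcal/mol reaction energy in electronic energy between the separate, relaxed molecules of the two sides at B3LYP-D3(BJ)/def2-SVP in the gas phase. The single points give an 11.6 kcal/mol reaction energy in electronic energy between the separate, relaxed molecules of the two sides at M06-2X/def2-TZVP//B3LYP-D3(BJ)/def2-SVP in the gas phase and a 12.5 kcal/mol reaction energy in electronic energy between the separate, relaxed molecules of the two sides at ωB97M-V/def2-TZVP//B3LYP-D3(BJ)/def2-SVP in the gas phase.

Back to the barrier: how far does each single point stand from the level of the optimisation? Take the two in the same order. Going from B3LYP-D3(BJ)/def2-SVP to M06-2X/def2-TZVP//B3LYP-D3(BJ)/def2-SVP, in electronic energy in the gas phase, raises the barrier, counted from the separated molecules, by 2.3 kcal/mol. For the remaining single point, going from B3LYP-D3(BJ)/def2-SVP to ωB97M-V/def2-TZVP//B3LYP-D3(BJ)/def2-SVP, in electronic energy in the gas phase, raises the barrier, counted from the separated molecules, by 4.0 kcal/mol.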